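`C/[N+:8]([CH2-:2])=[CH:3]/C.C1CC1[C:4]#[CH:6]>>C[N:8]1[CH2:2][CH:6]=[C:4](C2CC2)[C@@H:3]1C`

`C=C/[CH:3]=[N+:8](/C)[CH2-:2].C1CC1[C:4]#[CH:6]>>C=C[C@H:3]1[N:8](C)[CH2:2][CH:6]=[C:4]1C1CC1`

The two reactions shown share their class: either one, taken from left to right as drawn, is a 1,3-dipolar cycloaddition of an azomethine ylide to an alkyne.

The alkyne is the same in both reactions: a cyclopropyl ring on C4 and a hydrogen on C6. The ylide core is shared too, with N8 carrying a methyl group, a double bond to C3 and a single bond to the methylene end, C2. On the left-hand side of each reaction stand two separate molecules, the ylide and the alkyne, and the ylide bears a formal positive charge on N8 and a formal negative charge on C2. On the right-hand side stands one neutral molecule with a ring of five atoms: N8, C2, C6, C4 and C3. Two bonds are new there, C3-C4 and C2-C6. No bond is gone outright. C3-N8, double on the left, is single on the right, and C4-C6, triple on the left, is double on the right, inside the ring. The one group that differs sits on C3: a methyl group in the methyl member, a vinyl group in the vinyl member. C3 is itself an atom whose bonds change, and the group is attached directly to it on both sides. On the left, C3 is the double-bonded end of the ylide; on the right, it is the ring carbon between N8 and C4.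

Either member's reaction energy is a difference between the separate, relaxed molecules of the two sides: right-hand side less left-hand side; a difference of 1.0 kcal/mol or less is too close to call; above that, the lower reaction energy is the more negative or less positive one; the structures of reactants and products were optimised once, in the gas phase, and both media use them; the level B3LYP-D3(BJ)/def2-SVP and electronic energy are common to the four reaction energies.

The methyl member has a reaction energy of -83.2 kcal/mol in the gas phase, the vinyl member one of -77.0 kcal/mol: a difference of 6.2 kcal/mol, and the methyl member lies lower.

In a conductor-like polarizable continuum model of acetonitrile the reaction energy of the methyl member is -79.6 kcal/mol and that of the vinyl member -72.3 kcal/mol: a difference of 7.3 kcal/mol, and the methyl member lies lower.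

Subtracting the methyl member's reaction energy from the vinyl member's gives the energy of a formal exchange: the vinyl member's reaction forwards, the methyl member's backwards.

The shifts from the gas phase to the conductor-like model of acetonitrile are +3.6 kcal/mol (the methyl member) and +4.7 kcal/mol (the vinyl member); with its sign, the difference is +6.2 kcal/mol before and +7.3 kcal/mol after the change, 1.1 kcal/mol apart.

For this class the count runs over 545 pairs, which draw on 374 reactions: the median shift of a reaction energy is 4.2 kcal/mol in size, the median change of a difference 0.8 kcal/mol; eight in ten differences change by 1.5 kcal/mol or less; for the 468 pairs that can be ranked in the gas phase, the ranking in the conductor-like model of acetonitrile is the same in 444, reversed in none and too close to call in 24; this pair is part of that count.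

Given a further pair from this class, take the difference as it stands in the gas phase and use that value in the conductor-like model of acetonitrile: eight pairs out of ten stay within 1.5 kcal/mol; in 444 of the 468 ranked pairs the lower member stays the same; single reaction energies are shifted at least twice as much, 4.2 kcal/mol against 0.8 kcal/mol in the median; the 1.5 kcal/mol reflects how the differences scatter, not how accurate the continuum model is.

The rule, applied to this pair, misses by 1.1 kcal/mol, within the 1.5 kcal/mol allowed; the ranking is the same both times: the methyl member lies lower in the gas phase and in the conductor-like model of acetonitrile.

How often such an estimate holds was counted on some computed cases of the class; for further cases it may hold less often.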